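`CSc1ccc([N:2]=[N+:6]=[N-:4])cc1.N#C[C:5](C#N)=[CH2:8]>>CSc1ccc([N:2]2[N:6]=[N:4][CH2:8][C:5]2(C#N)C#N)cc1`

`N#CC[N:2]=[N+:6]=[N-:4].N#C[C:5](C#N)=[CH2:8]>>N#CC[N:2]1[N:6]=[N:4][CH2:8][C:5]1(C#N)C#N`

The pair shown is made of two reactions of a single class: from left to right as drawn, a 1,3-dipolar cycloaddition of an azide to an alkene each time.

One change separates the two structures: the group on N2, which is a 4-(methylthio)phenyl group in the 4-(methylthio)phenyl member and a cyanomethyl group in the cyanomethyl member.

Left-hand side, each member: two molecules. One is the azide, a chain of three nitrogens, N2, N6 and N4, joined by double bonds, with a formal plus charge on N6, a formal minus charge on N4, and the group on the chain end N2. The other is the alkene: C5 carries two cyano groups and is double-bonded to the methylene end C8.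

Right-hand side, each member: one molecule with a ring of five atoms, running N2, N6, N4, C8, C5 and back to N2.

What's new on the right: N2-C5 forms and N4-C8 forms. What's gone: no pair of bonded atoms comes apart, but C5-C8 drops to a single bond and N2-N6 drops to a single bond. The formal charges on N6 and N4 are gone as well.

Position of the changed group: directly on N2 on both sides, so on an atom whose bonds change. In the ring, N2 is bonded to N6 and to C5, the carbon holding both cyano groups. In the 4-(methylthio)phenyl member, N2 is bonded to a benzene ring carbon, and the sulfur with its methyl stands further off, at the opposite ring position. In the cyanomethyl member, N2 is bonded to a methylene carbon, and that carbon carries the cyano group.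

Lower means more negative or less positive, and a lower member is named only where the two differ by more than 1.0 kcal/mol; the same structures, those optimised at B3LYP-D3(BJ)/def2-SVP, are used at both levels; right-hand side less left-hand side, taken between the separate, relaxed molecules of the two sides: that is either member's reaction energy; only the level changes; the reaction energies stay electronic and in the gas phase.

The 4-(methylthio)phenyl member has a reaction energy of -16.5 kcal/mol at B3LYP-D3(BJ)/def2-SVP, the cyanomethyl member one of -17.6 kcal/mol; the two differ by 1.1 kcal/mol, with the cyanomethyl member the lower.

For the reaction energy at B3LYP-D3(BJ)/def2-TZVP the calculation returns -10.3 kcal/mol for the 4-(methylthio)phenyl member and -10.8 kcal/mol for the cyanomethyl member: too close to call, the difference being 0.5 kcal/mol.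

The difference, the cyanomethyl member's reaction energy less the 4-(methylthio)phenyl member's, is itself a reaction energy: that of a formal exchange, the cyanomethyl member's reaction run forwards and the 4-(methylthio)phenyl member's run backwards.

The shifts from B3LYP-D3(BJ)/def2-SVP to B3LYP-D3(BJ)/def2-TZVP are +6.2 kcal/mol (the 4-(methylthio)phenyl member) and +6.8 kcal/mol (the cyanomethyl member); with its sign, the difference is -1.1 kcal/mol before and -0.5 kcal/mol after the change, 0.6 kcal/mol apart.

In this class, where 490 pairs of 505 reactions are counted, a pair's difference changes by a median of 0.4 kcal/mol, against 6.8 kcal/mol for a reaction energy alone, both as sizes; in eight pairs out of ten the change is 0.9 kcal/mol or less; 350 pairs can be ranked at B3LYP-D3(BJ)/def2-SVP, and at B3LYP-D3(BJ)/def2-TZVP the ranking is unchanged in 299, reversed in 1 and lost, as too close, in 50; that count includes this pair.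

For one more pair from the class, carry the difference at B3LYP-D3(BJ)/def2-SVP over unchanged; eight times out of ten the difference at B3LYP-D3(BJ)/def2-TZVP lies within 0.9 kcal/mol of that; of the 350 ranked pairs the ranking survives in 299; single reaction energies are shifted at least twice as much, 6.8 kcal/mol against 0.4 kcal/mol in the median; whether either level is right in itself, these counts do not say.

This pair: a change of 0.6 kcal/mol in the difference, within the 0.9 kcal/mol that covers eight pairs in ten; and a ranking is possible at B3LYP-D3(BJ)/def2-SVP (the cyanomethyl member lower) but not at B3LYP-D3(BJ)/def2-TZVP.

How often such an estimate holds was counted on some computed cases of the class; for further cases it may hold less often.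

With the geometries unchanged, a better level, ωB97M-V/def2-TZVP, gives reaction energies of -20.5 kcal/mol for the 4-(methylthio)phenyl member and -20.9 kcal/mol for the cyanomethyl member.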